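I start at the reactant end, with two separate molecules and no new bond between them. I write the step down as drawn: `c1ccc([N-:8][N+:2]#[CH:5])cc1.CN(C)[C:6]#[N:3]>>CN(C)[c:6]1[n:8](-c2ccccc2)[n:2][cH:5][n:3]1`. I read the left side atom by atom. The phenyl ring is bonded to N8. N8 carries the formal minus charge. N2 carries the formal plus charge and joins N8 to C5. C5 bears one hydrogen and is triply bonded to N2 as drawn. That gives me a chain of three atoms: C5, N2, N8.

Now the other molecule. C6 bears the dimethylamino group and is triply bonded to N3. That gives me a unit of two atoms: C6 and N3.

Next I read the right side. I find a ring of five atoms: C6, N8, N2, C5, N3. The phenyl ring is still on N8. The dimethylamino group is still on C6. C5 still has its hydrogen. I compare the two sides and pick out what is new. N3 is now bonded to C5. C6 is now bonded to N8. The ends of the chain have met the ends of the two-atom unit, so a ring closes. Two bonds form: C5-N3 and N8-C6.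

As drawn, from left to right, this step is a 1,3-dipolar cycloaddition of a nitrile imine to a nitrile.

Now I follow the path. Where does the transition state lie? The transition state lies at 15% of the stretch of the path in which the bonds change. I need energies next, and I fix what they mean. The level is B3LYP-D3(BJ)/def2-SVP in the gas phase and the energies are given in electronic energy, unless something else is named; a barrier is counted from the complex of the two partners. How high is the climb? The calculation gives a barrier of 12.5 kcal/mol in electronic energy above the complex of the two partners at B3LYP-D3(BJ)/def2-SVP in the gas phase. Beside it stands a barrier of 13.5 kcal/mol in electronic energy above the complex of the two partners at ωB97M-V/def2-TZVP//B3LYP-D3(BJ)/def2-SVP in the gas phase.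

Now the bonds themselves, and I fix what their numbers mean. Bond orders are Wiberg bond orders in the IAO basis and charges are IAO charges. How far have the two forming bonds come at that saddle point? The two forming bonds have made 17% of their change in bond order at the transition state, on average: by that measure (under 40% early, over 60% late) it is early; where it lies on the way, in per cent of the stretch, is another measure. Which of them is further along there? C5-N3 is further along than N8-C6 at the transition state. Do they change together or one after the other across the path? Along the path N8-C6 lags behind C5-N3. I note the shape of the path too: the path runs in two stages through a single transition state, with no minimum between them.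

I want to see this in the atoms. I watch C5 and N3, and I keep N8 and C6 in view. 26% into the stretch of the path in which the bonds change, the electronic energy at B3LYP-D3(BJ)/def2-SVP in the gas phase stands at 7.7 kcal/mol above the complex of the two partners; C5-N3 is 1.70 Å long (bond order 0.69), N8-C6 is 2.69 Å long (0.13). Then I go on to N8-C6. 75% into that stretch the energy stands at -22.2 kcal/mol; C5-N3 is 1.37 Å long (bond order 1.18), N8-C6 is 1.98 Å long (0.60). The point at 75% of that stretch is not the path's end: its energy stands 48.3 kcal/mol above the minimum at the product end of the path. The step as a whole has a reaction energy of -70.5 kcal/mol in electronic energy between the minima at the two ends of the path at B3LYP-D3(BJ)/def2-SVP in the gas phase.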